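I start where the forecaster started. It had the drawn structures, the bonds that change, the level and the medium. It had no number from the calculation.

Here is the step: `C[N+:3](C)([CH2:5][CH:4]=[CH2:6])[CH-:2][c:9]1c(F)c(F)c(F)c(F)c1F>>C[N:3](C)[C@@H:2]([CH2:6][CH:4]=[CH2:5])[c:9]1c(F)c(F)c(F)c(F)c1F`.

The step drawn here, read from left to right, is a [2,3]-sigmatropic rearrangement of an allylic sulfonium or ammonium ylide.

I read the left side. C2 bears one hydrogen and a formal negative charge. It sits on N3, which bears a formal positive charge. C2 also holds C9, a carbon of a benzene ring with five fluorine atoms. N3 holds two methyl groups and an allyl chain that runs C5, then C4, then C6. The drawn double bond is C4-C6, and C6 is the open end of the chain.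

Now the right side. C6-C2 forms. C5-N3 breaks. C4-C6 drops to a single bond, and C4-C5 rises to a double bond. Both formal charges are gone. N3 is now a neutral amine nitrogen.

Next I follow the reasoning made from these drawings. The forecaster reasoned that the fluorinated ring would spread the negative charge of C2 and lower the energy of the carbanion. It reasoned that the push of C2 on C6 would then be weaker. The forecaster expected a barrier above that of an unstabilised ylide. It judged that the barrier should come from a balance between the ease of the shift and the stabilised anion. The forecaster reasoned that the loss of both charges would make the step strongly downhill. It concluded that the transition state should lie on the reactant side and be early. The forecaster expected C6-C2 to be still long and clearly unformed there. It expected C5-N3 to be clearly stretched at that point.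

Time for the calculation. The setting, unless another is named: electronic energy, M06-2X/def2-TZVP//B3LYP-D3(BJ)/def2-SVP, the gas phase, with a barrier measured from the reactant at its lowest located minimum. The search ends at a saddle point with a single imaginary frequency of 295i cm-1. The climb to it comes out as a barrier of 7.5 kcal/mol at M06-2X/def2-TZVP//B3LYP-D3(BJ)/def2-SVP in the gas phase, in electronic energy, above the reactant at its lowest located minimum. The blind forecast of 20.0 kcal/mol for the barrier in electronic energy above the reactant at its lowest located minimum at M06-2X/def2-TZVP//B3LYP-D3(BJ)/def2-SVP in the gas phase turned out 12.5 kcal/mol too high. The whole step comes with a reaction energy of -50.1 kcal/mol at M06-2X/def2-TZVP//B3LYP-D3(BJ)/def2-SVP in the gas phase, in electronic energy, between the reactant and the product, each at its lowest located minimum.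

Now the lengths. I take the breaking bond, with C5-N3 measuring 1.58 Å at the reactant end of the path. The saddle point has C5-N3 measuring 1.84 Å at the transition state. The forecast of 2.05 Å for C5-N3 turned out 0.21 Å too long.

The new bond is next. The chain ends up with C6-C2 measuring 1.54 Å at the product end of the path. Back at the saddle point, the structure has C6-C2 measuring 2.98 Å at the transition state. The forecast of 2.35 Å for C6-C2 turned out 0.63 Å too short.

Now the bonding. The charges are IAO charges and the bond orders are of Wiberg's kind, in the IAO basis, at B3LYP-D3(BJ)/def2-SVP. The saddle point shows a bond order of 0.11 for C6-C2 at the transition state and a bond order of 0.58 for C5-N3. The allyl chain carries a bond order of 1.79 for C6-C4 and a bond order of 1.18 for C4-C5. The link to the ring has a bond order of 1.25 for C2-C9.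

I check the charges on the two atoms that began charged. The carbon shows a charge of -0.38 e on C2 at the reactant end of the path, then a charge of -0.29 e on C2 at the transition state. The nitrogen shows a charge of 0.09 e on N3 at the reactant end of the path, then a charge of 0.04 e on N3 at the transition state.

What does the motion at the saddle point involve? C5-N3 makes up 96% of the stretching of the two forming and breaking bonds in the imaginary mode, and C6-C2 makes up 4% of the stretching of the two forming and breaking bonds in the imaginary mode.

What about the sequence? Along the path C5-N3 changes before C6-C2. The path has a single stage.

How far has each bond come? C6-C2 has made 9% of its change in bond order at the transition state, and C5-N3 has made 32% of its change in bond order. The two forming and breaking bonds have made 20% of their change in bond order on average. The blind forecast that the transition state would be early holds: this is an early transition state.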